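In the reaction `c1c(cccc1)CN(CC)C(Nc1scc(-c2ccc(cc2)Cl)c1[C@:2](OCC(F)(F)F)([O-:9])[NH2+:7]CCC)=O.c1ccc[nH:10][c:6]1=[O:1]>>[OH:9][C@:2](c1c(csc1NC(N(CC)Cc1ccccc1)=O)-c1ccc(cc1)Cl)(OCC(F)(F)F)[NH:7]CCC.c1c[c:6]([OH:1])[n:10]cc1`, C2 bears O9, N7, the trifluoroethoxy group and a thiophene ring. That ring carries a chlorophenyl group on one neighbouring ring carbon and a urea nitrogen on the other. N7 bears the propyl group and H7 and holds the formal positive charge, while O9 holds the formal negative charge. In the pyridone, H10 sits on the ring nitrogen N10, and the neighbouring ring carbon C6 carries O1. As drawn, the step is a proton relay via 2-pyridone which converts a zwitterionic tetrahedral adduct into the neutral form. Two bonds form, O9-H10 and H7-O1, and two break, N7-H7 and N10-H10. In the products the former H10 is bonded to O9 and the former H7 to O1, N7 is a neutral amine nitrogen, and O1 stands on the ring as a hydroxyl group. All four substituents stay on C2 in the product.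

Is H10 nearer to N10 or to O9 at the saddle point, and is H7 nearer to N7 or to O1? The saddle point shows lengths of 1.36 Å for O9-H10 and 1.12 Å for H7-O1 and 1.40 Å for N7-H7 and 1.15 Å for N10-H10 at the saddle point. Beside these stand N7-H7 measuring 1.05 Å in the path's first minimum and N10-H10 measuring 1.04 Å at the start of the path. The two new bonds appear with O9-H10 of length 1.00 Å at the product end and H7-O1 measuring 0.99 Å at the product end.

Throughout, bond orders are of Wiberg's kind, from GFN2-xTB. What bond orders do the four bonds carry at the transition state? The two bonds to nitrogen show a bond order of 0.30 for N7-H7 in the transition structure and a bond order of 0.60 for N10-H10. The two bonds to oxygen show a bond order of 0.28 for O9-H10 and a bond order of 0.56 for H7-O1. The atoms O9 and O1 each hold a bond to carbon as well, with a bond order of 1.18 for C2-O9 and a bond order of 1.28 for O1-C6.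

How high does the barrier lie, and where does the step finish? For the energies, the scale is gas-phase electronic energy, from the minimum at the start of the path, unless said otherwise; at the start of the path the molecules form a single complex. Behind the energies and geometries stands a neural network potential, OrbMol v2. The computation returns a barrier of 6.2 kcal/mol. The step has a -2.0 kcal/mol reaction energy between the minima at either end, the products lying together as one complex. One initial conformer lies behind the barrier. The potential aims to copy ωB97M-V with def2-TZVPD. To match DFT on steps of this kind, the energy of the saddle point was lowered by three tenths of a kcal/mol.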